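Question: how high is the barrier for loss of dihydrogen from `CN[C@@H](C)C#N`, and how does that number depend on the level at which it is evaluated?

Answer. Start from the structures as drawn, `C[C@@H:4](C#N)[NH:8][CH3:5]>>C[C:4](=C=[N-])[NH:8][CH2+:5].[H][H]`. The carbon C4 carries four different neighbours: a methyl group, a cyano group, the hydrogen H4 and the nitrogen N8. N8 bears one hydrogen of its own and the methyl carbon C5, and H5 is one of the hydrogens on C5. C4 and C5 are thus both bonded to N8, and the two hydrogens that leave sit on carbons separated by this one nitrogen. In the step, C5-H5 breaks, C4-H4 breaks, and H5-H4 forms, which releases `[H][H]`. What remains is `[CH2+:5][NH:8][C:4](C)=C=[N-]`, drawn with a positive formal charge on C5 and a negative formal charge on the nitrogen of the former cyano group, whose carbon is now drawn with two double bonds.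

The saddle point and the minima on both sides of it were optimised at B3LYP-D3(BJ)/def2-SVP; the two other levels are single points on those geometries. Two things are open. What does going from the geometry's own level to each of the other levels do to the barrier? And how high is the barrier at each of the three?

As the convention for what comes next, energies are given in electronic energy at B3LYP-D3(BJ)/def2-SVP in the gas phase, unless something else is named, and a barrier is counted from the minimum at the reactant end of the path.

The shifts come before the barriers. For the one single-point level, in electronic energy in the gas phase, the change from B3LYP-D3(BJ)/def2-SVP to M06-2X/def2-TZVP//B3LYP-D3(BJ)/def2-SVP raises the barrier, counted from the minimum at the reactant end of the path, by 9.6 kcal/mol. For the other, in electronic energy in the gas phase, the change from B3LYP-D3(BJ)/def2-SVP to ωB97M-V/def2-TZVP//B3LYP-D3(BJ)/def2-SVP raises the barrier, counted from the minimum at the reactant end of the path, by 9.7 kcal/mol.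

Now the barriers themselves, in the same order of levels: with the saddle point and the minima on both sides kept as optimised at B3LYP-D3(BJ)/def2-SVP, the barrier in electronic energy above the minimum at the reactant end of the path in the gas phase comes to 59.9 kcal/mol at B3LYP-D3(BJ)/def2-SVP, 69.4 kcal/mol at M06-2X/def2-TZVP and 69.5 kcal/mol at ωB97M-V/def2-TZVP.

The reaction energies remain, taken in the same sequence. For the loss of dihydrogen the calculation finds a 42.3 kcal/mol reaction energy in electronic energy between the minima at the two ends of the path at B3LYP-D3(BJ)/def2-SVP in the gas phase. The next level has a 48.3 kcal/mol reaction energy in electronic energy between the minima at the two ends of the path at M06-2X/def2-TZVP//B3LYP-D3(BJ)/def2-SVP in the gas phase. The third level yields a 51.6 kcal/mol reaction energy in electronic energy between the minima at the two ends of the path at ωB97M-V/def2-TZVP//B3LYP-D3(BJ)/def2-SVP in the gas phase.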